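At the reactant end of the path all six ring bonds are still in place, in a six-membered ring with an ester link in it: `C[Si](C)(C)O[C:3]1=[C:1](C)[CH2:6][O:4][C:7](=O)[CH2:9]1`. I read it the way I read any ring on a drawing, going round the atoms. C3 carries the trimethylsilyl ether oxygen and is double-bonded to C1. C1 carries a methyl group and is joined to the methylene carbon C6. C6 is joined to the ring oxygen O4, O4 to the carbonyl carbon C7, C7 to the methylene carbon C9, and C9 back to C3.

The step as drawn is `C[Si](C)(C)O[C:3]1=[C:1](C)[CH2:6][O:4][C:7](=O)[CH2:9]1>>C[Si](C)(C)O[C:3]([C:1](C)=[CH2:6])=[CH2:9].O=[C:7]=[O:4]`.

The step drawn here, read from left to right, is a retro-hetero-Diels-Alder loss of carbon dioxide from a 3,6-dihydro-2-pyranone to a diene.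

Two ring bonds have to break, C9-C7 and C6-O4, and that lets C7 leave with O4 and its carbonyl oxygen as carbon dioxide. The four carbons C9, C3, C1 and C6 stay behind as one chain, still carrying the silyl ether oxygen on C3 and the methyl group on C1. The drawing also shows the bookkeeping in the rest of the ring: C9-C3 and C1-C6 each rise to a double bond, C3-C1 drops to a single bond, and O4-C7 gains double-bond character.

For the numbers along the way, energies are given in electronic energy at B3LYP-D3(BJ)/def2-SVP in the gas phase, unless something else is named, and a barrier is counted from the minimum at the reactant end of the path. In the same way, charges are IAO charges and bond orders are Wiberg bond orders in the IAO basis.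

On the way up, the atoms to watch are C6 and O4, and C9 and C7. At 24% of the stretch of the path in which the bonds change the electronic energy at B3LYP-D3(BJ)/def2-SVP in the gas phase is 23.9 kcal/mol above the minimum at the reactant end of the path, with C9-C7 at 1.57 Å (bond order 0.88), C6-O4 at 1.92 Å (0.56).

How high is the pass that these two bonds have to cross? The calculation finds a barrier in electronic energy above the minimum at the reactant end of the path at B3LYP-D3(BJ)/def2-SVP in the gas phase that comes to 28.8 kcal/mol. Beside it stands a barrier in electronic energy above the minimum at the reactant end of the path at ωB97M-V/def2-TZVP//B3LYP-D3(BJ)/def2-SVP in the gas phase that comes to 34.5 kcal/mol.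

Where does the transition state lie? The transition state lies at 45% of the stretch of the path in which the bonds change, and judged by how far the bond changes have come, the transition state is central.

Which of the two ring bonds has moved further at the transition state? At the transition state, C9-C7 is less advanced than C6-O4.

Do they break together or one after the other? Along the path C9-C7 lags behind C6-O4. Taking each bond on its own, C6-O4 is half changed at 31% of the stretch of the path in which the bonds change, and C9-C7 is half changed at 67% of that stretch.

Next come C9-C7 and C6-O4 again, on the product side of the pass. At 76% of the stretch of the path in which the bonds change the electronic energy at B3LYP-D3(BJ)/def2-SVP in the gas phase is 21.9 kcal/mol above the minimum at the reactant end of the path, with C9-C7 at 2.00 Å (bond order 0.35), C6-O4 at 2.56 Å (0.04).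

At 76% of that stretch the path is not yet at its end: the energy there lies 22.9 kcal/mol above the minimum at the product end of the path. The calculation gives a reaction energy of -1.0 kcal/mol in electronic energy between the minima at the two ends of the path at B3LYP-D3(BJ)/def2-SVP in the gas phase.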